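When `CC(=O)/[CH:2]=[N+:1](/C)[O-:6]` adds across `c1ccc([C:3]#[CH:7])nc1`, which of the two possible orientations comes to the smaller barrier, and what sets its transition state apart from the other one?

The answer starts from the structures. The first molecule is a nitrone: C2 carries the acetyl group and is double-bonded to N1, N1 carries a methyl group and a formal positive charge, and O6 on N1 carries a formal negative charge. The second is a terminal alkyne: C3 carries the pyridine ring, attached at the carbon beside the ring nitrogen, while C7 carries hydrogen and is triple-bonded to C3.

C2 and O6 are the two ends of the three-atom unit, and each must bond to one alkyne carbon. A five-membered ring closes, holding C2, N1, O6, C3 and C7. There are two ways to pair these ends. The substituted carbon at oxygen path is `CC(=O)/[CH:2]=[N+:1](/C)[O-:6].c1ccc([C:3]#[CH:7])nc1>>CC(=O)[C@@H:2]1[N:1](C)[O:6][C:3](c2ccccn2)=[CH:7]1`: C2-C7 forms, O6-C3 forms, and the pyridine ring ends up on the ring carbon bonded to oxygen. The substituted carbon at carbon path is `CC(=O)/[CH:2]=[N+:1](/C)[O-:6].c1ccc([C:3]#[CH:7])nc1>>CC(=O)[C@H:2]1[N:1](C)[O:6][CH:7]=[C:3]1c1ccccn1`: C2-C3 forms, O6-C7 forms, and the pyridine ring ends up on the ring carbon bonded to C2, the atom with the acetyl group. In each product C2-N1 drops to a single bond, and C3 and C7 are joined by a double bond. The atoms that react are the same on both paths, and the pairing is what differs.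

For the bonds, the bond orders are of Wiberg's kind, in the IAO basis, at B3LYP-D3(BJ)/def2-SVP. Three questions are open. How far has each new bond come at each transition state? How high is each barrier? And in what do the two transition states differ?

Take the substituted carbon at oxygen path. At its transition state the reacting atoms form a ring of five atoms, and the carbonyl group on C2 is s-trans. The new carbon-carbon bond here is C2-C7, and the new carbon-oxygen bond is O6-C3. In the optimised structure, C2-C7 stands at 40% of its change in bond order at the transition state of the substituted carbon at oxygen path, and O6-C3 stands at 24% of its change in bond order.

The substituted carbon at carbon path also has a ring of five reacting atoms at its transition state, again with the carbonyl group on C2 s-trans. Here the new carbon-carbon bond is C2-C3, and the new carbon-oxygen bond is O6-C7. For this structure, C2-C3 stands at 29% of its change in bond order at the transition state of the substituted carbon at carbon path, and O6-C7 stands at 34% of its change in bond order.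

The next question is how high each transition state stands. What follows is electronic energy at ωB97M-V/def2-TZVP on geometries from B3LYP-D3(BJ)/def2-SVP in the gas phase, with each barrier counted from the separated molecules, wherever nothing else is named. Between the two orientations, going from the substituted carbon at oxygen path to the substituted carbon at carbon path lowers the barrier in electronic energy above the separated molecules at ωB97M-V/def2-TZVP//B3LYP-D3(BJ)/def2-SVP in the gas phase by 1.4 kcal/mol, from 11.0 kcal/mol to 9.6 kcal/mol. The substituted carbon at carbon path is favoured over the substituted carbon at oxygen path, of the paths computed.

The two products can be set side by side as well. The reaction energy in electronic energy between the separate, relaxed molecules of the two sides at ωB97M-V/def2-TZVP//B3LYP-D3(BJ)/def2-SVP in the gas phase on the substituted carbon at oxygen path, -53.7 kcal/mol, and that on the substituted carbon at carbon path, -54.4 kcal/mol, are about the same.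

What distinguishes the two transition states? As for their position along each path, the transition state is early in both paths. How much of the bonding has been done at each one? The mean share of their change in bond order that the two forming bonds have made at the transition state of the substituted carbon at oxygen path, 32%, and that at the transition state of the substituted carbon at carbon path, 32%, are about the same. Within each pair, which new bond has come further? At the transition state of the substituted carbon at oxygen path, C2-C7 is further along than O6-C3. In the other orientation, at the transition state of the substituted carbon at carbon path, O6-C7 and C2-C3 are about equally far along. How even is the bond making on each path, expressed as one number? The synchronicity at the transition state of the substituted carbon at carbon path, 0.92, is larger than that at the transition state of the substituted carbon at oxygen path, 0.74.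

One further look at the two barriers ends the comparison. The barrier in electronic energy above the separated molecules at B3LYP-D3(BJ)/def2-SVP in the gas phase on the substituted carbon at oxygen path, 6.7 kcal/mol, and that on the substituted carbon at carbon path, 5.9 kcal/mol, are about the same.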